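`C1CC1[N+:1](=[CH2:8])[O-:4].CCCC[C:7]#[CH:2]`

Start with what sits on the reacting atoms. The dipole partner is the same in all four members, the nitrone `C1CC1[N+:1](=[CH2:8])[O-:4]`. Its nitrogen N1 carries the cyclopropyl ring and a formal plus charge, its oxygen O4 carries a formal minus charge, and its carbon C8 is a bare methylene end, double-bonded to N1. Nothing on this partner varies, and its atom labels stay the same throughout.

The other partner is a terminal alkyne. C2 is the end carbon and holds one hydrogen; C7 is the internal carbon and holds the side chain. For the propyl member this partner is `CCCC[C:7]#[CH:2]`, a straight chain of four saturated carbons on C7. Every member has a methylene joined to C7, and the varied group stands on that methylene. Where does this put the change relative to the reacting atoms? One saturated carbon away from C7, in all four members, with C8, C2 and N1 carrying the same groups each time.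

Sorting the members as drawn: two of them put an ether oxygen into the side chain. In the ethoxy member, `[CH:2]#[C:7]COCC`, the oxygen stands directly on the methylene next to C7, two bonds from C7. In the methoxymethyl member, `[CH:2]#[C:7]CCOC`, a second methylene comes between them, and the oxygen stands three bonds from C7. The 3-pyridyl member, `C#CCc1cccnc1`, has a six-membered ring with one ring nitrogen on that methylene, attached through the ring carbon at position three. The propyl member has only carbon and hydrogen in its chain.

The change itself is drawn alike in all four, here for the propyl member: `C1CC1[N+:1](=[CH2:8])[O-:4].CCCC[C:7]#[CH:2]>>CCCC[C:7]1=[CH:2][CH2:8][N:1](C2CC2)[O:4]1`. Two bonds form, C8-C2 and O4-C7. C8-N1 drops to a single bond, and the triple bond C2-C7 is drawn as a double bond in the product. At the transition state the reacting atoms form a ring of five atoms, in each member. In the product, `CCCC[C:7]1=[CH:2][CH2:8][N:1](C2CC2)[O:4]1`, C7 is bonded to O4 and double-bonded to C2, the side chain stays on C7, and the cyclopropyl ring stays on N1.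

What would the side chain do to the barrier? The forecaster reasoned that the filled orbital of the alkyl nitrone would be the active one and that a poorer alkyne would meet it with a smaller barrier. It argued that the ethoxy oxygen would give the strongest inductive pull of the set and should lower the empty orbital of the alkyne. It reasoned that the 3-pyridyl ring would withdraw comparably from the same methylene. The forecaster pictured the flat ring folding over the approaching nitrone and expected a dispersive gain that the small ethoxy chain could not match. It judged that the 3-pyridyl member would have the lowest barrier and the ethoxy member the next. The forecaster thought that the oxygen of the methoxymethyl member would act in diluted form at its added distance and that this member would sit slightly below the propyl member. It reasoned that the purely alkyl propyl chain would be mildly donating and would give the highest barrier.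

Time for energies. Unless something else is named, barriers are counted from the separated molecules and given in electronic energy, in the gas phase, at ωB97M-V/def2-TZVP//B3LYP-D3(BJ)/def2-SVP. The blind forecast that the barriers would rise in the order the 3-pyridyl member, the ethoxy member, the methoxymethyl member and the propyl member holds as far as the calculation tells them apart: in rising order of the barrier in electronic energy above the separated molecules at ωB97M-V/def2-TZVP//B3LYP-D3(BJ)/def2-SVP in the gas phase: the 3-pyridyl member, 10.1 kcal/mol; the ethoxy member, 11.6 kcal/mol; the methoxymethyl member, 13.3 kcal/mol, and the propyl member, 13.5 kcal/mol, about the same. The series covers a range of 3.4 kcal/mol between the lowest and the highest value of the barrier in electronic energy above the separated molecules at ωB97M-V/def2-TZVP//B3LYP-D3(BJ)/def2-SVP in the gas phase in the series.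

Which other quantity changes from member to member? One at a time, and the reaction energy comes up for inspection here. In rising order of the reaction energy in electronic energy between the separate, relaxed molecules of the two sides at ωB97M-V/def2-TZVP//B3LYP-D3(BJ)/def2-SVP in the gas phase: the 3-pyridyl member, -54.3 kcal/mol; the ethoxy member, -53.0 kcal/mol, and the propyl member, -53.0 kcal/mol, and the methoxymethyl member, -52.3 kcal/mol, about the same.

Now the saddle points, with one convention noted for later: by bond order is meant the Wiberg bond order in the IAO basis, at B3LYP-D3(BJ)/def2-SVP. The transition state is early in all four members. How far have the two new bonds come in each member? The two forming bonds have made 32% of their change in bond order on average at the transition state of the propyl member, and the two forming bonds have made 32% of their change in bond order on average at the transition state of the methoxymethyl member. The two forming bonds have made 32% of their change in bond order on average at the transition state of the 3-pyridyl member, and the two forming bonds have made 31% of their change in bond order on average at the transition state of the ethoxy member.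

How evenly do the two new bonds change? The calculation has a synchronicity of 0.83 at the transition state of the propyl member, next to a synchronicity of 0.81 at the transition state of the methoxymethyl member. The other pair of members comes with a synchronicity of 0.83 at the transition state of the 3-pyridyl member and a synchronicity of 0.81 at the transition state of the ethoxy member.

That leaves the distances across the ring of five atoms. The optimised structures show C8-C2 at 2.13 Å and O4-C7 at 2.20 Å at the transition state of the propyl member. Beside that stands C8-C2 at 2.11 Å and O4-C7 at 2.21 Å at the transition state of the methoxymethyl member. The remaining pair has C8-C2 at 2.13 Å and O4-C7 at 2.20 Å at the transition state of the 3-pyridyl member and C8-C2 at 2.12 Å and O4-C7 at 2.19 Å at the transition state of the ethoxy member.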